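`CC(C)OC[C:6](C)=[O+:9][BH-:7](C)C`

Two bonds are at issue here, H7-C6, which has to be made, and B7-H7, which has to be broken, in the reaction `CC(C)OC[C:6](C)=[O+:9][BH-:7](C)C>>CC(C)OC[C@H:6](C)[O:9][B:7](C)C`.

The step drawn here, read from left to right, is a hydride shift from boron to carbon in the Lewis adduct of a borane and a carbonyl compound.

Read from the drawing, the left side carries a positive formal charge on O9 and a negative one on B7. B7 bears two methyl groups and H7. O9 links it to C6, which bears a methyl group and a methylene group, and that methylene group is joined through an ether oxygen to an isopropyl group. On the right side both formal charges are gone. The former H7 now stands on C6, B7 keeps its two methyl groups and its link to O9, and C6-O9 drops to a single bond. C6 has become a stereocentre, with four different substituents as drawn.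

The drawing says nothing of energy. How high is the saddle point between the two sides? What does that height mean, when one saddle point can be quoted in several kinds of energy? Does the answer move from one kind to the next, and how far? Where does the step end once the saddle point is passed?

Any height needs a convention, and this discussion takes one: the level is ωB97M-V/def2-TZVP//B3LYP-D3(BJ)/def2-SVP in the gas phase, the energies are given in electronic energy and a barrier is counted from the reactant at its lowest located minimum, unless something else is named. For the step in question the calculation finds a barrier of 12.2 kcal/mol in electronic energy above the reactant at its lowest located minimum at ωB97M-V/def2-TZVP//B3LYP-D3(BJ)/def2-SVP in the gas phase. The series of kinds starts from this figure.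

Zero-point energy is the vibrational energy that a molecule retains even in its lowest vibrational state.

The next kind of energy includes this term, and the step then has a barrier of 11.5 kcal/mol in electronic energy with zero-point energy above the reactant at its lowest located minimum at ωB97M-V/def2-TZVP//B3LYP-D3(BJ)/def2-SVP in the gas phase. Going from electronic energy to electronic energy with zero-point energy at B3LYP-D3(BJ)/def2-SVP in the gas phase moves the barrier, counted from the reactant at its lowest located minimum, by 0.7 kcal/mol: the two values count as about the same. Enthalpy comes next, and the saddle point then carries a barrier of 11.2 kcal/mol in enthalpy above the reactant at its lowest located minimum at ωB97M-V/def2-TZVP//B3LYP-D3(BJ)/def2-SVP in the gas phase. Going from electronic energy to enthalpy at B3LYP-D3(BJ)/def2-SVP in the gas phase moves the barrier, counted from the reactant at its lowest located minimum, by 1.0 kcal/mol: the two values count as about the same. Free energy follows, and the harmonic treatment yields a barrier of 12.1 kcal/mol in free energy (harmonic, 1 atm) above the reactant at its lowest located minimum at ωB97M-V/def2-TZVP//B3LYP-D3(BJ)/def2-SVP in the gas phase. Going from electronic energy to free energy (harmonic, 1 atm) at B3LYP-D3(BJ)/def2-SVP in the gas phase moves the barrier, counted from the reactant at its lowest located minimum, by 0.1 kcal/mol: the two values count as about the same. The treatment of low modes is the next choice, and the step shows a barrier of 11.9 kcal/mol in free energy (low modes after Grimme, 1 atm) above the reactant at its lowest located minimum at ωB97M-V/def2-TZVP//B3LYP-D3(BJ)/def2-SVP in the gas phase. Going from electronic energy to free energy (low modes after Grimme, 1 atm) at B3LYP-D3(BJ)/def2-SVP in the gas phase moves the barrier, counted from the reactant at its lowest located minimum, by 0.3 kcal/mol: the two values count as about the same.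

The last choice is the standard state. With the standard state changed, the harmonic treatment yields a barrier of 12.1 kcal/mol in free energy (harmonic, 1 M) above the reactant at its lowest located minimum at ωB97M-V/def2-TZVP//B3LYP-D3(BJ)/def2-SVP in the gas phase. The treatment of low modes, at that same standard state, yields a barrier of 11.9 kcal/mol in free energy (low modes after Grimme, 1 M) above the reactant at its lowest located minimum at ωB97M-V/def2-TZVP//B3LYP-D3(BJ)/def2-SVP in the gas phase.

That leaves the end of the step. The step has a -40.6 kcal/mol reaction energy in electronic energy between the minima at the two ends of the path at ωB97M-V/def2-TZVP//B3LYP-D3(BJ)/def2-SVP in the gas phase. The same path shows a -40.3 kcal/mol reaction energy in electronic energy between the minima at the two ends of the path at B3LYP-D3(BJ)/def2-SVP in the gas phase.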